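How far along its path does the saddle point lie when this carbene adds to this alkyne, and does the step go with others of its kind?

Let us begin at the reactant end of the path, where no bond has started to change. The step as drawn is `[F:2][C:6][F:5].CC(C)(c1ccc(C(F)(F)F)cc1)[C:4]#[CH:7]>>CC(C)(c1ccc(C(F)(F)F)cc1)[C:4]1=[CH:7][C@@:6]1([F:2])[F:5]`. The step drawn here, read from left to right, is an addition of a singlet carbene to an alkyne (a cyclopropene forms).

Two partners stand at this end. The carbene is `[F:2][C:6][F:5]`: difluorocarbene, a single carbon, C6, that carries the two fluorine atoms F2 and F5 and nothing else. The alkyne is `CC(C)(c1ccc(C(F)(F)F)cc1)[C:4]#[CH:7]`. Its triple bond joins C4 to C7. C7 is the terminal carbon and bears one hydrogen. C4 is the internal carbon and bears a quaternary carbon. That quaternary carbon carries two methyl groups and a benzene ring, and the ring has a trifluoromethyl group at the position opposite its attachment. The two ends of the triple bond are therefore different as drawn: a hydrogen on C7, a carbon substituent on C4.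

Now look across to the other end of the path. The product is `CC(C)(c1ccc(C(F)(F)F)cc1)[C:4]1=[CH:7][C@@:6]1([F:2])[F:5]`. It is a cyclopropene, and its ring is three-membered.

Comparing the two sides tells us what has to happen. Two bonds form, C6-C7 and C6-C4. Both of them start from the carbene carbon, so C6 becomes joined to each carbon of the alkyne, and that closes the ring. C7-C4 drops to a double bond, and it stays within the ring as its only multiple bond. No bond is drawn as breaking: every atom of the two partners is still present in the product. C7 keeps its hydrogen, and C4 keeps its quaternary carbon with the methyl groups and the benzene ring. F2 and F5 remain on C6, which is now a ring carbon bearing two fluorine atoms. The trifluoromethyl group stands at the far side of the benzene ring from the reacting atoms, and the drawing changes nothing there.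

So the atoms to watch are C6, C4 and C7. How far have C6-C7 and C6-C4 come at the saddle point?

Counted from the complex of the two partners, the energies are electronic, at B3LYP-D3(BJ)/def2-SVP in the gas phase; how far a bond has come is measured by the share made of its change in Wiberg bond order from end to end of the path. The barrier comes to 8.8 kcal/mol, the reaction energy to -53.6 kcal/mol. The saddle point in numbers: C6-C7 2.53 Å (bond order 0.35) and C6-C4 1.95 Å (bond order 0.41). On the mean the two forming bonds have come 37% of their way at the saddle point; the 45 steps of its class computed alike show a median of 26%, eight of ten between 18% and 31%: this step lies over the upper end of that span. Cut in two at their median reaction energy, -66.8 kcal/mol, these steps part so: the more downhill half has its saddle points at a median of 26%, the other half at 24%: 2 points apart, the more downhill half the further along, but step by step the tie runs the other way (a correlation of +0.56 between reaction energy and progress): in this class the two halves do not part clearly; this step is of the less downhill half. Three classes, computed alike and ordered by their median reaction energies, each with that median and, behind it, the median of how far the bonds have come at its saddle points: this step's class, 45 steps: -66.8 kcal/mol, 26%; a transfer of two hydrogens from formic acid to a carbonyl group, drawn as one step, 66 steps: -17.7 kcal/mol, 42%; a 1,3-dipolar cycloaddition of nitrous oxide to an alkene, 71 steps: +0.9 kcal/mol, 42%. In this step's class the bonds have come within 8 points of the class's median in eight of ten or more of the steps: so much to allow for on a next step of the class. With the geometries unchanged, a better level, ωB97M-V/def2-TZVP, gives this step a barrier of 14.6 kcal/mol and a reaction energy of -47.4 kcal/mol. At ωB97M-V/def2-TZVP the median reaction energy for this step's class would be about -63 kcal/mol in place of -66.8 kcal/mol. At ωB97M-V/def2-TZVP the median reaction energy for the 1,3-dipolar cycloaddition of nitrous oxide to an alkene would be about -5 kcal/mol in place of +0.9 kcal/mol, so over half of the steps counted for it are downhill, not uphill.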